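How high is the barrier of `FC(F)[CH2:8][OH:7].Fc1cc(F)cc([CH:4]=[O:3])c1>>FC(F)[CH:8]=[O:7].Fc1cc(F)cc([CH2:4][OH:3])c1`, and what does its transition state look like?

The forecaster pictured a single act in which H8 would go from C8 to C4 as a hydride and H7 would go from O7 to O3 as a proton. As drawn, from left to right, this step is an uncatalysed transfer of two hydrogens from an alcohol to a carbonyl group. Partner A is `[OH:7][CH2:8]C(F)F`, which bears H8, H7, O7 and C8, and partner B is `[O:3]=[CH:4]c1cc(F)cc(F)c1`, which bears O3 and C4. On the drawn structures, C8 carries a difluoromethyl group and the hydroxyl oxygen O7, and C4 is the carbonyl carbon on a benzene ring with two fluorines. Two bonds form, H8-C4 and H7-O3, and two break, H8-C8 and O7-H7. C8-O7 rises to a double bond, and C4-O3 drops to a single bond.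

The forecaster reasoned that a neutral double transfer would be costly, because the moving hydrogen would have to pass between two carbons activated by neither a metal nor an acid. It reasoned that the difluoromethyl group next to C8 would make the alcohol a poor hydride donor and would raise the barrier. The forecaster thought that the two ring fluorines would make C4 a better hydride acceptor and would compensate in part. Net, the barrier should lie a little above that of an unsubstituted alcohol and aldehyde. The forecaster argued that the same difluoromethyl group would destabilise the fluorinated aldehyde and that the step would be uphill. An uphill step should have its transition state toward the product side. The forecaster assumed that H7 would stand near the middle between O7 and O3 with a slight bias toward O3 and that O7-H7 would be well stretched. The forecaster concluded that the transition state would be late.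

For the calculation, the level is ωB97M-V/def2-TZVP//B3LYP-D3(BJ)/def2-SVP in the gas phase, the energies are given in electronic energy and a barrier is counted from the separated molecules, unless something else is named. What does reaching the saddle point cost each partner? Here the 60.4 kcal/mol of electronic energy to distort partner A, the 14.3 kcal/mol of electronic energy to distort partner B and the electronic interaction energy of -49.4 kcal/mol between them add up to the barrier of 25.3 kcal/mol in electronic energy above the separated molecules at B3LYP-D3(BJ)/def2-SVP in the gas phase. Turning to the full height, level after level on the same structures (the saddle point and the minima on both sides, from B3LYP-D3(BJ)/def2-SVP), the barrier in electronic energy above the separated molecules in the gas phase reads 25.3 kcal/mol at B3LYP-D3(BJ)/def2-SVP, 32.6 kcal/mol at M06-2X/6-31G(d), 23.2 kcal/mol at PBE0-D3(BJ)/def2-SVP, 33.3 kcal/mol at ωB97X-D/6-311+G(d,p) and 33.9 kcal/mol at ωB97M-V/def2-TZVP. The blind forecast of 42.0 kcal/mol for the barrier in electronic energy above the separated molecules at ωB97M-V/def2-TZVP//B3LYP-D3(BJ)/def2-SVP in the gas phase came out 8.1 kcal/mol too high. The balance of the two sides comes to a reaction energy of 9.7 kcal/mol at ωB97M-V/def2-TZVP//B3LYP-D3(BJ)/def2-SVP in the gas phase, in electronic energy, between the separate, relaxed molecules of the two sides.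

The saddle point carries a single imaginary frequency of 1333i cm-1, and of the stretching of the four forming and breaking bonds in the imaginary mode, O7-H7 makes up 29%. On the oxygen side the path runs to H7-O3 at 0.97 Å at the product end of the path, and the optimised structure has H7-O3 at 1.13 Å at the transition state. The forecast of 1.15 Å for H7-O3 came out 0.02 Å too long, which counts as a hit. For the bond that H7 leaves, the path opens with O7-H7 at 0.97 Å at the reactant end of the path, and the same structure has O7-H7 at 1.27 Å at the transition state. The forecast of 1.28 Å for O7-H7 came out 0.01 Å too long, which counts as a hit. Between C8 and C4 the moving H8 shows H8-C8 at 1.33 Å and H8-C4 at 1.36 Å.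

How far have the bonds come? By bond order is meant the Wiberg bond order in the IAO basis, by charge the IAO charge, at B3LYP-D3(BJ)/def2-SVP. The bond order of H7-O3 at the transition state, 0.51, is larger than that of H8-C4, 0.45. The bond order of O7-H7 at the transition state, 0.36, is smaller than that of H8-C8, 0.47. How much charge passes between the partners? In the computed structure, partner A has given up 0.18 e of charge at the transition state, and partner B has taken up 0.18 e of charge at the transition state. On the frontier orbitals, the gap from the HOMO of partner B to the LUMO of partner A at B3LYP-D3(BJ)/def2-SVP, 8.3 eV, is larger than the gap from the HOMO of partner A to the LUMO of partner B at B3LYP-D3(BJ)/def2-SVP, 5.6 eV. Along the path the bonds change in one stage, and along the path H7-O3 and H8-C4 change together. H7-O3 and O7-H7 are about equally far along at the transition state, and H8-C8 and H8-C4 are about equally far along at the transition state. On average the four forming and breaking bonds stand at 54% of their change in bond order at the transition state. The blind forecast that the transition state would be late does not hold: this is a central transition state.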